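In `CC(=O)O[C@H:3]1[CH:9]=[C:7](C)[O:5]1>>CC(=O)O/[CH:3]=[CH:9]/[C:7](C)=[O:5]` the one bond that has to be broken is O5-C3, and the bonds that have to change their order are O5-C7, C9-C3 and C7-C9; the step makes no bond between atoms that are unbonded in the reactant. As drawn, from left to right, this step is a four-electron ring opening of a 2H-oxete. The reactant is built on a ring of four atoms, three carbons and one oxygen. O5 is the ring oxygen, joined to C3 and to C7. C3 is the saturated ring carbon: it bears one hydrogen and the acetoxy group, bound through that group's ester oxygen, and it is the one stereocentre of the molecule as drawn. C9 bears one hydrogen and is joined to C7 by the double bond of the ring. C7 bears a methyl group as well as O5, and the ring is therefore a cyclic enol ether. The carbonyl of the acetoxy group and the methyl group of that acetoxy group lie outside the bonds that change. O5-C3 breaks, and the ring opens to a chain. O5-C7 rises to a double bond, the carbonyl of a methyl ketone at C7. C7-C9 drops to a single bond. C9-C3 rises to a double bond, drawn with the E geometry, with the acetoxy group on C3 and the acetyl group on C9 on opposite sides. C3 now bears its hydrogen and the acetoxy group on a double bond, and it has ceased to be a stereocentre. On geometries from B3LYP-D3(BJ)/def2-SVP throughout: electronic energies in the gas phase, with barriers from the reactant at its lowest located minimum. At B3LYP-D3(BJ)/def2-SVP this step's barrier is 17.2 kcal/mol, at B3LYP-D3(BJ)/def2-TZVP 15.6 kcal/mol: a move by -1.6 kcal/mol. Over 206 steps of the class, computed alike, that change has a median of -1.8 kcal/mol; its middle eight tenths run from -2.4 kcal/mol to -1.3 kcal/mol: this step lies inside that span. The barrier at B3LYP-D3(BJ)/def2-SVP with the class's median added came within 0.6 kcal/mol of the barrier at B3LYP-D3(BJ)/def2-TZVP in eight of ten or more of these steps: allow for as much on a next step of the class. On this step itself 17.2 kcal/mol with the median added gives 15.4 kcal/mol, 0.2 kcal/mol from the 15.6 kcal/mol at B3LYP-D3(BJ)/def2-TZVP: within that allowance.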